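The forecaster saw only the drawn structures, the list of bonds that change, the shape asked for and the level; it saw no energy, no length and no bond order. The reactant `O=C(C(F)(F)F)/[CH:2]=[CH:5]/[CH2:7][O:3][CH:8]=[CH2:6]` is an open chain. A vinyl group made of C6 and C8 hangs on the ether oxygen O3, and O3 is joined through the methylene carbon C7 to the alkene carbons C5 and C2. C2 in turn bears the ketone with the trifluoromethyl group. In the product `O=C(C(F)(F)F)[C@H:2]([CH2:6][CH:8]=[O:3])[CH:5]=[CH2:7]` the chain has been rejoined at its other ends. C6-C2 forms and O3-C7 breaks. C8-O3 rises to a double bond, that of an aldehyde, and C7-C5 rises to a double bond, that of a terminal vinyl group. C6-C8 drops to a single bond, and C5-C2 drops to a single bond. The six reacting atoms close a ring of six at the transition state, and the arrangement asked about is the boat, with the ketone's carbonyl group s-cis to the C5-C2 double bond.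

The forecaster reasoned that the ketone on C2 would pull electron density toward the carbon that receives the new bond. It expected this pull to ease bond formation there and to tighten the transition state, so that the forming carbon-carbon bond should be shorter than in an unsubstituted ether. The breaking carbon-oxygen bond was expected to be stretched but still partly intact. With both bonds pictured as about midway in their change, the forecaster concluded that the transition state would lie centrally on the path. For the energy, the forecaster assumed a baseline taken from the bare ether. It expected the ketone to take something off that baseline and the boat to add a penalty of like size through eclipsing, so that the two effects should about cancel.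

The geometry comes before the energy. For the forming bond, the optimised saddle point has C6-C2 at 2.46 Å at the transition state, against C6-C2 at 1.56 Å at the product end of the path. The blind forecast of 2.15 Å for C6-C2 at the transition state was 0.31 Å too short. The ether bond starts with O3-C7 at 1.41 Å at the reactant end of the path, and the saddle point has O3-C7 at 2.00 Å at the transition state. On this second distance: the forecast of 1.95 Å for O3-C7 was 0.05 Å too short, which counts as a hit.

How far the two bonds have come is a question for the bond orders, and here the bond orders are of Wiberg's kind, in the IAO basis and the charges are IAO charges, at B3LYP-D3(BJ)/def2-SVP. The calculation finds a bond order of 0.25 for C6-C2 at the transition state and a bond order of 0.36 for O3-C7. Counted as progress, C6-C2 has covered 26% of the way to its product bond order, while O3-C7 has covered 62% of the way to its product bond order. The two bonds are thus less evenly advanced than the forecaster pictured, with C6-C2 short of midway and O3-C7 past it. The four bonds of the ring that only change their order stand at a bond order of 1.45 for C8-O3, a bond order of 1.43 for C7-C5 and a bond order of 1.48 for C6-C8, with a bond order of 1.46 for C5-C2. Over the pair that forms and breaks, the two forming and breaking bonds have made 44% of their change in bond order on average. As to where the saddle point lies on the path, the blind forecast that the transition state would be central holds: the saddle point is central.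

What remains is the height of the saddle point. For the energies, the level is ωB97M-V/def2-TZVP//B3LYP-D3(BJ)/def2-SVP in the gas phase and the energies are given in electronic energy, unless something else is named; a barrier is counted from the reactant at its lowest located minimum. The rearrangement as a whole has a reaction energy in electronic energy between the separate, relaxed molecules of the two sides at ωB97M-V/def2-TZVP//B3LYP-D3(BJ)/def2-SVP in the gas phase that comes to -14.5 kcal/mol. The same geometries give, with the functional of the optimisation, a barrier of 32.6 kcal/mol in electronic energy above the reactant at its lowest located minimum at B3LYP-D3(BJ)/def2-SVP in the gas phase. A second functional in the triple-zeta basis yields a barrier of 35.8 kcal/mol in electronic energy above the reactant at its lowest located minimum at PBE0-D3(BJ)/def2-TZVP//B3LYP-D3(BJ)/def2-SVP in the gas phase. The boat saddle point then comes out with a barrier of 40.2 kcal/mol in electronic energy above the reactant at its lowest located minimum at ωB97M-V/def2-TZVP//B3LYP-D3(BJ)/def2-SVP in the gas phase. The blind forecast of 30.0 kcal/mol for the barrier in electronic energy above the reactant at its lowest located minimum at ωB97M-V/def2-TZVP//B3LYP-D3(BJ)/def2-SVP in the gas phase was 10.2 kcal/mol too low.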